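The ring of atoms in which the bonds change belongs to this reaction: `[H]/N=C(/[CH:7]=[O:6])[C:5](O)([OH:2])[C:4](N)=O>>[H]/N=C(/[CH:7]([OH:6])[C:4](N)=O)[C:5](O)=[O:2]`. The class of this step gathers steps that start from one molecule, drawn from two public data sets and recomputed at one level, in each of which, as here, a carbon-carbon bond forms, a hydrogen-oxygen bond forms, a carbon-carbon bond breaks, a hydrogen-oxygen bond breaks, a carbon-oxygen single bond becomes a double bond and a carbon-oxygen double bond becomes a single bond. The class takes in which changing bonds share an atom and leaves out all else in a structure; in size the members go up to 10 non-hydrogen atoms. At the saddle point that ring has six atoms: C7, O6, H2, O2, C5 and C4. The reactant is an open-chain molecule built around an unlabelled imine carbon, which is double-bonded to a nitrogen bearing one hydrogen. It is drawn neutral, with no formal charge on any atom. Two carbon substituents stand on the imine carbon. One is C7, a formyl carbon with one hydrogen and a double bond to O6. The other is C5, a saturated carbon that carries no hydrogen and holds two hydroxyl groups, one of them O2 with H2. C5 is also bonded to C4, the carbon of a primary amide group with its own carbonyl oxygen and amino nitrogen. Three bonds separate C4 from C7, by way of C5 and the imine carbon. In this one step C5-C4 breaks and C7-C4 forms. O2-H2 breaks and O6-H2 forms. C5-O2 rises to a double bond and C7-O6 drops to a single bond. C4 is the atom shared by C7-C4 and C5-C4, and H2 the atom shared by O6-H2 and O2-H2. C5 takes part in C5-C4 and C5-O2, C7 in C7-C4 and C7-O6. In the product C5 is a carboxylic acid carbon, with its remaining hydroxyl group and a double bond to O2, and C7 bears one hydrogen, the new hydroxyl group of O6 and the former H2, and the amide carbon C4. The two barriers are taken from the minimum at the reactant end of the path; one level serves throughout, B3LYP-D3(BJ)/def2-SVP in the gas phase, for geometries and harmonic frequencies too; in this class one molecule passes through the saddle point. A barrier with zero-point energy is the electronic barrier plus the change in the energy that vibrations retain at absolute zero. With zero-point energy the barrier of this step reads 43.3 kcal/mol, in electronic energy 46.5 kcal/mol: they differ by the correction, -3.2 kcal/mol. 162 steps of the class are counted: their median correction is -3.3 kcal/mol, and four of five run from -4.6 kcal/mol to -2.2 kcal/mol; this step's correction lies inside that range. With 3.3 kcal/mol taken off, the electronic barrier met the barrier with zero-point energy within 1.3 kcal/mol in at least four of five counted steps; the same serves for a further step of the class. Tried on this step: 46.5 kcal/mol with 3.3 kcal/mol taken off comes to 43.2 kcal/mol; the calculation gives 43.3 kcal/mol: 0.1 kcal/mol off, inside the margin.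

How often such an estimate holds was counted on some computed cases of the class; for further cases it may hold less often.

This step's electronic barrier is better taken from ωB97M-V/def2-TZVP, which on the same geometries gives 54.6 kcal/mol.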